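Which bonds change, and between which labelled atoms, in the step `COC(C[N+:3]([B-:5](F)(F)[CH2:4][CH:7]=[CH2:1])=[CH2:6])OC>>COC(C[N:3]([B:5](F)F)[CH2:6][CH2:1][CH:7]=[CH2:4])OC`? As drawn, boron B5 carries two fluorines, the allyl group through C4, and the nitrogen N3, while N3 carries B5, the methylene end C6 by a double bond, and a methylene group leading to a carbon with two methoxy groups. As drawn, from left to right, this step is a transfer of the allyl group from boron to the imine carbon within the adduct of an allylborane with an imine, over a ring of six, giving an aminoborane. The reactant has a formal plus charge on N3 and a formal minus charge on B5. Its allyl chain runs from C4 through C7 to the terminal methylene end C1, with a double bond between C7 and C1. In the step, C1-C6 forms and C4-B5 breaks. C1-C7 drops to a single bond, C7-C4 rises to a double bond, and N3-C6 drops to a single bond. The product has no formal charge on N3 or B5, and B5 has three neighbours: two fluorines and N3. Its new chain runs from N3 through C6, C1 and C7 to the terminal methylene end C4. The barriers told here are electronic energies, all at B3LYP-D3(BJ)/def2-SVP; each barrier stands above the reactant at its lowest located minimum; nothing was optimised in a solvent model: the gas-phase geometries are kept, and the energy in such a model is computed on them as they are. In the gas phase this step's barrier is 5.6 kcal/mol; in a conductor-like polarizable continuum model of acetonitrile it is 7.2 kcal/mol; the shift with the change of medium is +1.6 kcal/mol. Among the steps counted for the class, 192 in all, the median of the shifts is +2.0 kcal/mol, and +1.1 kcal/mol to +3.1 kcal/mol is the span of eight in ten; this step, itself counted, lies within that span. Where a further step of this class comes in, the barrier in the gas phase plus 2.0 kcal/mol serves as the estimate of the one in the conductor-like model of acetonitrile, in most cases within 1.1 kcal/mol, the span's greatest distance from the median; the margin speaks of the shift alone and leaves open whether the continuum model is right; at 1.1 kcal/mol the margin is over half of the median's 2.0 kcal/mol: the rule says which way the barrier shifts rather than how far. Taking this step as the case, 5.6 kcal/mol plus 2.0 kcal/mol is 7.6 kcal/mol, beside 7.2 kcal/mol computed in the conductor-like model of acetonitrile; the gap, 0.4 kcal/mol, lies inside the margin; the barrier in the gas phase, left as it is, lies 1.6 kcal/mol from the value computed in the conductor-like model of acetonitrile.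

How often such an estimate holds was counted on some computed cases of the class; for further cases it may hold less often.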